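`C[CH:7]1O[CH:4]1[CH3:2].O=C[CH:1]=[O:9]`

Notes to self. Groups at the reacting atoms: C7 and C4 are the two carbons of an oxirane ring, each with one hydrogen and one methyl group. The methyl carbon on C4 is C2, and H2 is one of its three hydrogens. C1 is a carbonyl carbon, double-bonded to O9, with one hydrogen and a formyl group beside it. Drawn out, the step is `C[CH:7]1O[CH:4]1[CH3:2].O=C[CH:1]=[O:9]>>C[CH:7](O[CH:4]=[CH2:2])[CH:1](C=O)[OH:9]`. In this step, as in every member of its class, a carbon-carbon bond forms, a hydrogen-oxygen bond forms, a carbon-carbon bond breaks, a carbon-hydrogen bond breaks, a carbon-carbon single bond becomes a double bond and a carbon-oxygen double bond becomes a single bond; the members are steps that start from two molecules, all from a public data set and recomputed here. The sorting looks at the changing bonds and at which of them share an atom, at nothing beyond in the molecules; the members hold up to 10 non-hydrogen atoms.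

The left molecule is dimethyloxirane, the right one glyoxal. The C4-C7 bond breaks, which opens the oxirane ring, and C7-C1 forms. C2-H2 breaks and H2 ends up on O9 as O9-H2 forms. C4-C2 rises to a double bond and C1-O9 drops to a single bond. At the saddle point the reacting atoms form a ring of six atoms. New in the product is a vinyl ether: C4 and C2 make up the vinyl group on the oxygen, and that oxygen links C4 to C7, which now bears C1 beside its methyl group. C1 now bears a hydroxyl group, O9 with the former H2.

On geometries from B3LYP-D3(BJ)/def2-SVP throughout: electronic energies in the gas phase, with barriers from the separated molecules. This step's barrier is 52.5 kcal/mol at M06-2X/def2-TZVP and 54.6 kcal/mol at ωB97M-V/def2-TZVP: it moves by +2.1 kcal/mol. That move has a median of +1.4 kcal/mol in its class (48 steps computed alike) and runs from +0.3 kcal/mol to +2.6 kcal/mol in eight of ten: this step lies inside that span. For a next step of this class computed alike, add the class's median to its barrier at M06-2X/def2-TZVP and allow 1.2 kcal/mol either way for the barrier at ωB97M-V/def2-TZVP: it held in eight of ten or more of these steps. With nothing added this step's barriers at M06-2X/def2-TZVP and at ωB97M-V/def2-TZVP lie 2.1 kcal/mol apart; adding the median gives 53.9 kcal/mol and leaves 0.7 kcal/mol: within the allowance. This step is itself among the 48 steps counted.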